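`O=c1o[cH:6][cH:3][cH:7][cH:4]1.O=[N+]([O-])c1ccc([C:5]#[CH:9])cc1`

Bonds to make: C4-C5 and C6-C9, in `O=c1o[cH:6][cH:3][cH:7][cH:4]1.O=[N+]([O-])c1ccc([C:5]#[CH:9])cc1>>O=C1O[C@H:6]2[CH:3]=[CH:7][C@@H:4]1[C:5](c1ccc([N+](=O)[O-])cc1)=[CH:9]2`. As drawn, from left to right, this step is a Diels-Alder reaction of a 2-pyrone with an alkyne.

On the left stand two molecules. The pyrone is a six-membered ring of one oxygen and five carbons, and the carbon next to the ring oxygen is a carbonyl carbon. From the ring oxygen the ring runs through C6, C3, C7 and C4 back to that carbonyl carbon, and each of these four carbons bears one hydrogen. Written with localised double bonds, the pyrone has C3-C6 and C4-C7 double and C7-C3 single. The alkyne is a terminal one: C9 bears a hydrogen, and C5 bears a benzene ring with a nitro group para to it.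

On the right stands one bicyclic molecule with C6 and C4 as its bridgeheads. Three bridges, each two atoms long, join them: the ring oxygen with the carbonyl carbon, C3 with C7, and C9 with C5. The new bond C4-C5 links the ring carbon next to the carbonyl carbon to the aryl-bearing alkyne carbon. The new bond C6-C9 links the ring carbon next to the ring oxygen to the hydrogen-bearing alkyne carbon. C3-C6 and C4-C7 each drop to a single bond, and C7-C3 rises to a double bond. C5-C9, triple on the left, is double on the right. No bond is gone outright. C6 and C4 are both stereocentres as drawn, each with one hydrogen.

The two levels differ in how the energy is computed, not in the structures: the geometries are those of B3LYP-D3(BJ)/def2-SVP; each reaction energy is taken between the separate, relaxed molecules of the two sides; all energies are electronic energies in the gas phase. This step's reaction energy reads -36.4 kcal/mol at B3LYP-D3(BJ)/def2-SVP and -38.9 kcal/mol at ωB97M-V/def2-TZVP: the reaction energy shifts by -2.5 kcal/mol. Over 389 counted steps of this class, the same change of level shifts the reaction energy by -2.1 kcal/mol in the median, by -3.2 kcal/mol to -1.2 kcal/mol in eight of ten; this step, one of those counted, lies inside that span. For a further step in this class, its reaction energy at B3LYP-D3(BJ)/def2-SVP less 2.1 kcal/mol stands for the one at ωB97M-V/def2-TZVP, give or take 1.1 kcal/mol, as far as that span reaches from the median; the margin tells how well the one level can stand in for the other in this class, not how accurate either is. On this step: -36.4 kcal/mol less 2.1 kcal/mol gives -38.5 kcal/mol, where ωB97M-V/def2-TZVP gives -38.9 kcal/mol; the difference, 0.4 kcal/mol, is inside the margin.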